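Student: What happens, bond by bond, when this nitrile sulfide meets the aldehyde group on the oxazole ring?

Tutor: Let us begin with the drawing: `[CH:1]#[N+:3][S-:8].c1coc([CH:2]=[O:4])n1>>c1coc([C@@H:2]2[S:8][N:3]=[CH:1][O:4]2)n1`. On the left, `[CH:1]#[N+:3][S-:8]` is a chain of three atoms. C1 at one end carries one hydrogen and a triple bond to N3, the middle atom, which bears the positive formal charge. S8 at the other end bears the negative formal charge. The second partner, `[O:4]=[CH:2]c1ncco1`, carries its aldehyde group on the ring carbon that lies between the ring oxygen and the ring nitrogen of the oxazole. C2 is the aldehyde carbon, with one hydrogen and a double bond to O4, the terminal oxygen.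

On the right stands a new five-membered ring, attached to the oxazole. Going round it from C2 we meet S8, N3, C1 and O4, and then C2 again. Read from the labels, each end of the chain has joined one end of the carbonyl group. So two bonds form, C1-O4 and S8-C2. In the drawing, O4-C2 drops to a single bond and C1-N3 drops to a double bond. C1 keeps its hydrogen. C2 ends up with four different groups and is drawn as a stereocentre.

The step drawn here, read from left to right, is a 1,3-dipolar cycloaddition of a nitrile sulfide to a carbonyl group. Along the path the bonds change in one stage.

One convention for the numbers: energies are given in electronic energy at B3LYP-D3(BJ)/def2-SVP in the gas phase, unless something else is named, and a barrier is counted from the complex of the two partners. Likewise, bond orders are Wiberg bond orders in the IAO basis.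

Keep your eye on two pairs of atoms, C1 with O4 and S8 with C2. In the calculation, 25% into the stretch of the path in which the bonds change, the electronic energy at B3LYP-D3(BJ)/def2-SVP in the gas phase stands at 10.4 kcal/mol above the complex of the two partners; C1-O4 is 2.14 Å long (bond order 0.16), S8-C2 is 2.78 Å long (0.18).

Where does the transition state lie? The transition state lies at 39% of the stretch of the path in which the bonds change. Judged by how far the bond changes have come, the transition state is early.

How high is the barrier? The calculation finds a barrier of 12.2 kcal/mol in electronic energy above the complex of the two partners at B3LYP-D3(BJ)/def2-SVP in the gas phase. Beside it stands a barrier of 12.1 kcal/mol in electronic energy above the complex of the two partners at ωB97M-V/def2-TZVP//B3LYP-D3(BJ)/def2-SVP in the gas phase.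

Past the saddle point, look again at the same two pairs, C1 with O4 and S8 with C2. On the computed path, 74% into the stretch of the path in which the bonds change, the electronic energy at B3LYP-D3(BJ)/def2-SVP in the gas phase stands at 5.7 kcal/mol below the complex of the two partners; C1-O4 is 1.41 Å long (bond order 0.95), S8-C2 is 2.40 Å long (0.65).

At 74% of that stretch the path is not yet at its end: the energy there lies 17.3 kcal/mol above the minimum at the product end of the path. The step as a whole has a -23.0 kcal/mol reaction energy in electronic energy between the minima at the two ends of the path at B3LYP-D3(BJ)/def2-SVP in the gas phase. With the geometries unchanged, a better level, ωB97M-V/def2-TZVP, gives this step a reaction energy of -34.3 kcal/mol.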